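`N#C[C@@H]1[O:6][CH2:1]1`

In the reaction as drawn, with the hydrogens on C1 called H1a and H1b, the bond H1a-H1b is to be made, and C1-H1a and C1-H1b are to be broken: `N#C[C@@H]1[O:6][CH2:1]1>>[H][H].N#C[C@@H]1[O+:6]=[C-:1]1`.

In this step, as in every member of its class, a hydrogen-hydrogen bond forms, two carbon-hydrogen bonds break and a carbon-oxygen single bond becomes a double bond; the members are steps that start from one molecule, all from two public data sets and recomputed here. The class takes in which changing bonds share an atom and leaves out all else in a structure; in size the members go up to 8 non-hydrogen atoms.

What are you looking at? The reactant is an epoxide with a cyano group: a three-membered ring of C1, O6 and a third carbon, and that third carbon carries the cyano group and one hydrogen. C1 is the methylene end of the ring, so H1a and H1b stand on the same carbon. O6 is the ring oxygen, bonded to C1 and to the carbon with the cyano group. Where do the two hydrogens end up? They form the hydrogen molecule H1a-H1b, one of the two products. And what is new in the other product? C1 bears no hydrogen, C1-O6 rises to a double bond inside the ring, and as drawn O6 carries a formal positive charge and C1 a formal negative charge. What about the saddle point? There C1, H1a and H1b form a ring of three, and O6 lies outside it.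

The two barriers told here count from the minimum at the reactant end of the path; in this class one molecule passes through the saddle point; all at B3LYP-D3(BJ)/def2-SVP in the gas phase, the geometries and harmonic frequencies too. At absolute zero the vibrations still hold energy, the zero-point energy; its change up to the saddle point corrects the electronic barrier. In electronic energy the barrier is 93.7 kcal/mol, with zero-point energy 87.6 kcal/mol: this step's correction comes to -6.1 kcal/mol. 64 steps counted for the class: a median correction of -6.6 kcal/mol, four in five between -7.0 kcal/mol and -6.3 kcal/mol; this step's correction lies over that range. To estimate a further step of this class, take 6.6 kcal/mol off its electronic barrier and expect to be within 0.4 kcal/mol, as for at least four in five counted steps. Applied here the rule yields 87.1 kcal/mol, the calculation 87.6 kcal/mol; that leaves 0.5 kcal/mol, which is outside the margin.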